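The groups on and next to the reacting atoms can be read from the labelled reaction `Fc1ccc([C:4]#[N+:3][CH2-:9])cc1.C=[C:5]=[CH2:8]>>C=[C:5]1[C:4](c2ccc(F)cc2)=[N:3][CH2:9][CH2:8]1`. The step drawn here, read from left to right, is a 1,3-dipolar cycloaddition of a nitrile ylide to an alkene. In the ylide `[CH2-:9][N+:3]#[C:4]c1ccc(F)cc1`, C4 bears a phenyl ring with a fluorine atom in the para position and carries no hydrogen. A triple bond joins C4 to N3, which has the formal positive charge, and N3 is bonded to C9, a methylene end with the formal negative charge. The partner `C=[C:5]=[CH2:8]` is allene: its central atom C5 holds a double bond to the methylene carbon C8 and another double bond to an unlabelled methylene carbon. Two bonds form, C4-C5 and C9-C8. C5-C8 drops to a single bond, and the triple bond between C4 and N3 is drawn as a double bond in the product `C=[C:5]1[CH2:8][CH2:9][N:3]=[C:4]1c1ccc(F)cc1`. That product has a five-membered ring of C4, C5, C8, C9 and N3, with no formal charges, and C5 keeps an exocyclic double bond to the unlabelled methylene carbon. The geometries are those optimised in the gas phase, and a solvent model enters by single-point energies on them; barriers are heights above the separated molecules; the level is B3LYP-D3(BJ)/def2-SVP throughout, and the kind of energy is electronic. The barrier of this step is 5.8 kcal/mol in the gas phase, 7.1 kcal/mol in a conductor-like polarizable continuum model of acetonitrile, a shift of +1.3 kcal/mol with the change of medium. Across the 166 steps counted in this class, the barrier shifts by a median of +1.8 kcal/mol, in eight of ten steps by +0.8 kcal/mol to +2.7 kcal/mol; this step, itself counted, lies within that span. As for a further step of this class, the barrier in the gas phase plus 1.8 kcal/mol serves as the estimate of the one in the conductor-like model of acetonitrile; the margin that goes with the estimate is 1.0 kcal/mol, the span's greatest distance from the median; the margin speaks of the shift alone and leaves open whether the continuum model is right; at 1.0 kcal/mol the margin is over half of the median's 1.8 kcal/mol: the rule says which way the barrier shifts rather than how far. On the present step 5.8 kcal/mol plus 1.8 kcal/mol comes out at 7.6 kcal/mol, while the conductor-like model of acetonitrile gives 7.1 kcal/mol, so that 0.5 kcal/mol lies between the two, inside the margin; without the 1.8 kcal/mol of the rule the gap is 1.3 kcal/mol.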